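`C1CC1[C@@H:6]1[O:10][CH2:7][CH2:8]1`

C6-C8 and C7-O10 are one pair of bonds that can break if the four-membered ring of `C1C[C@H](C2CC2)O1` is to come apart into two molecules. That is path 3, `C1CC1[C@@H:6]1[O:10][CH2:7][CH2:8]1>>C1CC1[CH:6]=[O:10].[CH2:7]=[CH2:8]`: with both gone, C8-C7 rises to a double bond and C6-O10 rises to a double bond, and the two molecules are `O=CC1CC1` and `C=C`. Two further routes start from the same structure. On path 2, `C1C[C@H:6]([CH:5]2CC2)[O:10]1>>C1C[C-:6]=[O+:10]1.C1C[CH2:5]1`, C6-H6 and C5-C6 break and C5-H6 forms: H6 passes from the ring carbon C6 to the cyclopropyl carbon C5, the substituent departs as `C1CC1`, and the four-membered ring remains as `[C-:6]1=[O+:10]CC1`, with C6-O10 drawn as a double bond and formal charges on C6 and O10. Path 1, `C1CC1[C@@H]1[O:10][CH2:7][CH2:8]1>>C1CC1[C@H]([O+:10]=[CH-:7])[CH3:8]`, works inside the ring. C7-H7 and C8-C7 break and C8-H7 forms, so H7 passes from C7 to C8, the ring opens to a chain, and C7-O10 rises to a double bond in `[CH-:7]=[O+:10][C@H]([CH3:8])C1CC1`, here with formal charges on C7 and O10.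

Three questions stand open, and the discussion of bond change needs a convention: the bond orders are of Wiberg's kind, in the IAO basis, at B3LYP-D3(BJ)/def2-SVP. How far have the changing bonds come at each transition state? What barrier does each path have from the shared reactant? And do the bonds of a path move evenly, or does one of them run ahead of the others?

On path 3 the reacting atoms form a ring of four atoms at the transition state, and the optimised structure has C6-C8 at 2.03 Å and C7-O10 at 1.98 Å at the transition state of path 3. For this structure, on average the two breaking bonds stand at 59% of their change in bond order. On path 2, C5, C6 and H6 form a ring of three at the transition state, and C6-O10 lies outside it. The distances there are C5-H6 at 1.45 Å and C6-H6 at 1.20 Å and C5-C6 at 2.28 Å at the transition state of path 2, and on average the three forming and breaking bonds stand at 35% of their change in bond order. On path 1 the three atoms of the ring are C7, C8 and H7, with C7-O10 outside it. The computed structure has C8-H7 at 1.31 Å and C7-H7 at 1.29 Å and C8-C7 at 2.09 Å at the transition state of path 1, and on average the three forming and breaking bonds stand at 46% of their change in bond order.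

The energies come next, and with them a second convention: unless something else is named, an energy here is an electronic energy at ωB97M-V/def2-TZVP on geometries from B3LYP-D3(BJ)/def2-SVP in the gas phase, and a barrier is counted from the minimum at the reactant end of the path. Which barrier belongs to each path? In the calculation, in rising order of the barrier in electronic energy above the minimum at the reactant end of the path at ωB97M-V/def2-TZVP//B3LYP-D3(BJ)/def2-SVP in the gas phase: path 3, 63.6 kcal/mol; path 1, 86.4 kcal/mol; path 2, 90.6 kcal/mol. Set against path 1, the barrier in electronic energy above the minimum at the reactant end of the path at ωB97M-V/def2-TZVP//B3LYP-D3(BJ)/def2-SVP in the gas phase of path 3 lies 22.8 kcal/mol below that of path 1. Path 3 is favoured over path 1, of the paths computed. Beside path 2, the barrier in electronic energy above the minimum at the reactant end of the path at ωB97M-V/def2-TZVP//B3LYP-D3(BJ)/def2-SVP in the gas phase of path 3 lies 27.0 kcal/mol below that of path 2. Turning from the saddle points to the products, in rising order of the reaction energy in electronic energy between the minima at the two ends of the path at ωB97M-V/def2-TZVP//B3LYP-D3(BJ)/def2-SVP in the gas phase: path 3, 4.5 kcal/mol; path 1, 46.4 kcal/mol; path 2, 62.8 kcal/mol.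

What distinguishes the three transition states themselves? One measure is how evenly the changing bonds have moved: in rising order of the synchronicity at the transition state: path 2, 0.83; path 3, 0.96, and path 1, 0.98, about the same. For the two breaking bonds of path 3, at the transition state of path 3, C7-O10 and C6-C8 are about equally far along, and the transition state of path 3 is central. Where does H7 stand between its two carbons on path 1? C8-H7 at the transition state of path 1, 1.31 Å, and C7-H7, 1.29 Å, are about the same, and the transition state of path 1 is central. The same question on path 2 concerns H6. C5-H6 at the transition state of path 2, 1.45 Å, is longer than C6-H6, 1.20 Å. Where, on path 2, does the breaking carbon-carbon bond stand against the two bonds to H6? C5-C6 is further along than C5-H6 at the transition state of path 2, and at the transition state of path 2, C5-C6 is further along than C6-H6. As for its place on the path, the transition state of path 2 is early.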